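Notes to self on this fork, starting from what is drawn.

One molecule is `CCC/[C:5](C)=[S+:3]/[O-:8]`. C5 carries a propyl group and a methyl group and is double-bonded to S3. S3 is bonded to O8, with a formal positive charge on S3 and a formal negative charge on O8. O8 carries nothing else. The other molecule is the internal alkyne `CC[C:4]#[C:7]C`. C4 carries an ethyl group and C7 carries a methyl group, and these two carbons share the triple bond. The reacting ends are therefore C5 and O8 on one side, C4 and C7 on the other. Two orientations are possible, and the alkyne is close to symmetric as drawn: the only difference between its ends is one extra carbon in a chain.

Where do the paths part? On path 2, C5-C4 forms and O8-C7 forms. In labels, that is `CCC/[C:5](C)=[S+:3]/[O-:8].CC[C:4]#[C:7]C>>CCC[C@:5]1(C)[S:3][O:8][C:7](C)=[C:4]1CC`. On path 1, C5-C7 forms and O8-C4 forms. In labels, that is `CCC/[C:5](C)=[S+:3]/[O-:8].CC[C:4]#[C:7]C>>CCC[C@@:5]1(C)[S:3][O:8][C:4](CC)=[C:7]1C`. Two bonds form on each path. Each product has a five-membered ring made of C5, S3, O8 and the two alkyne carbons. In each, C5-S3 drops to a single bond and the carbon-carbon link between C4 and C7 is drawn as a double bond. The products differ in which alkyl group sits on which ring carbon: on path 2 the ethyl-bearing carbon is bonded to C5, on path 1 the methyl-bearing carbon is.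

The forecaster reasoned that methyl and ethyl would donate to about the same degree. It reasoned that the triple bond would be polarized only faintly, and that the choice of orientation would come down to the room around each end. C5 should be the tight end since it already bears two alkyl chains. O8 should accept a larger neighbour at no cost. The forecaster expected that path 1 would have the lower barrier, since that orientation would bring the methyl-bearing C7 to C5 and send the ethyl-bearing C4 to O8.

What follows is electronic energy at ωB97M-V/def2-TZVP on geometries from B3LYP-D3(BJ)/def2-SVP in the gas phase wherever nothing else is named, with each barrier counted from the separated molecules. Now the barrier on each path. The blind forecast that path 1 would have the lower barrier does not hold: the barrier in electronic energy above the separated molecules at ωB97M-V/def2-TZVP//B3LYP-D3(BJ)/def2-SVP in the gas phase on path 2, 25.9 kcal/mol, and that on path 1, 26.4 kcal/mol, are about the same.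

How far apart do the two sit? The barrier in electronic energy above the separated molecules at ωB97M-V/def2-TZVP//B3LYP-D3(BJ)/def2-SVP in the gas phase of path 1 and that of path 2 lie 0.5 kcal/mol apart, which counts as about the same. Path 2 and path 1 lie too close to name a winner.

Next, the saddle points themselves, where the reacting atoms form a ring of five atoms on each path. Charges are IAO charges and bond orders are Wiberg bond orders in the IAO basis, at B3LYP-D3(BJ)/def2-SVP. The transition state is early in both paths. The two paths are about the same in the mean share of their change in bond order that the two forming bonds have made, the charge on C5, the charge on O8 and the synchronicity, all at the transition state.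

What remains to look at is the pair of alkyne carbons. On path 2, C4 is the atom meeting C5 and C7 is the atom meeting O8. The optimised structure has C4 with a charge of -0.11 e at the transition state of path 2 and C7 with a charge of 0.04 e. On path 1 the two atoms swap roles: C7 meets C5 and C4 meets O8. Here the calculation has C7 with a charge of -0.11 e at the transition state of path 1 and C4 with a charge of 0.04 e.

Then the two ring products. The reaction energy in electronic energy between the separate, relaxed molecules of the two sides at ωB97M-V/def2-TZVP//B3LYP-D3(BJ)/def2-SVP in the gas phase on path 2, -46.5 kcal/mol, and that on path 1, -47.3 kcal/mol, are about the same.

One last pair of barriers belongs in these notes, for the same two saddle points. The barrier in electronic energy above the separated molecules at B3LYP-D3(BJ)/def2-SVP in the gas phase on path 2, 16.4 kcal/mol, and that on path 1, 16.8 kcal/mol, are about the same.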